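Tutor, in `CC(C)(C)[N:7]=[N+:5]=[N-:8].C[C:6]1=[CH:3]C1>>CC(C)(C)[N:7]1[N:5]=[N:8][C@@H:3]2C[C@:6]12C`, how far along its path does the saddle point of this step lie, and does that go with its class?

Start with the two bonds that have to be made: N7-C6 forms, and N8-C3 forms. Every atom also keeps the neighbours it came with, so nothing comes apart in this step. Two other bonds change as drawn: N7-N5 drops to a single bond, and C6-C3 drops to a single bond. N5-N8 is drawn as a double bond on both sides of the arrow. The step drawn here, read from left to right, is a 1,3-dipolar cycloaddition of an azide to an alkene.

Now take the molecules one at a time. One partner is an azide, a chain of three nitrogens, N7, N5 and N8. N7 carries the tert-butyl group, so the quaternary carbon of that group is bonded directly to a reacting atom. N5, in the middle of the chain, bears the formal positive charge. N8, at the open end, bears the formal negative charge and carries no substituent.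

The other partner is a cyclopropene: a ring of three carbons, made up of C6, C3 and a methylene carbon. C6-C3 is the double bond of that ring. C6 carries a methyl group, and C3 carries one hydrogen. The methylene carbon is bonded to both of them, so it stands next to both reacting carbons.

The drawing also fixes which end meets which. N7, with its tert-butyl group, bonds to C6, with its methyl group, and N8 bonds to C3, the carbon with the hydrogen. In the product, C6 has four neighbours other than hydrogen: N7, C3, the methyl carbon and the methylene carbon. C3 has N8, C6, the methylene carbon and its hydrogen. N7 has the tert-butyl carbon, N5 and C6. The formal charges of the azide are gone. The three nitrogens, C3 and C6 are now linked in one ring, and the three-membered carbon ring is still there, sharing C3-C6 with it.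

At the saddle point, the reacting atoms N7, N5, N8, C3 and C6 form a ring of five atoms. From that point, a path was followed down to both ends.

How far a bond has come means the share that it has made of its change in Wiberg bond order between the path's two ends; energies are electronic, at B3LYP-D3(BJ)/def2-SVP, in the gas phase, counted from the complex of the two partners. This step's barrier is 15.6 kcal/mol and its reaction energy -42.8 kcal/mol. The saddle point in numbers: N7-C6 2.29 Å (bond order 0.24) and N8-C3 2.16 Å (bond order 0.31). 27%: so far, on the mean, the two forming bonds have come at the saddle point; over 434 steps of the class, computed alike, the median is 35%, and the middle eight tenths run from 26% to 39%: this step lies at the lower edge of that span, within a point of its end. Up to a reaction energy of -21.0 kcal/mol, their median, these steps make up the more downhill half, with saddle points at a median of 34%; the other half at 37%: in this class the bonds have come less far at the saddle points of the more downhill steps; this step is of the more downhill half. Its class beside two others computed alike, in the order of their median reaction energies; each gives that median and the median of how far the bonds have come at the saddle points: a 1,3-dipolar cycloaddition of an azomethine imine to an alkene, 120 steps: -37.5 kcal/mol, 31%; this step's class, 434 steps: -21.0 kcal/mol, 35%; a [1,5]-sigmatropic hydrogen shift, 508 steps: -3.4 kcal/mol, 49%. Within 9 points of the median of this step's class: there lie eight of ten or more of its steps, and so much a next step of the class has to allow for; less far the more downhill that next step is.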